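In `C[CH:4]=[O:8]` the carbonyl carbon C4 carries a methyl group and one hydrogen and is double-bonded to O8. In `[CH3:3][NH:5]N` the nitrogen N5 sits between an amino group and the methyl carbon C3; N5 bears the hydrogen H5, and H3 is one of the hydrogens on C3. The labelled reaction is `C[CH:4]=[O:8].N[NH:5][CH3:3]>>N[N:5]=[CH2:3].C[CH2:4][OH:8]`.

Reading the two sides against each other, two hydrogens pass from one molecule to the other in the same step. N5-H5 breaks and H5-C4 forms, which places the nitrogen's hydrogen on the carbonyl carbon. C3-H3 breaks and H3-O8 forms, which places a methyl hydrogen on the oxygen. C3-N5 rises to a double bond, giving `[CH2:3]=[N:5]N`, and C4-O8 drops to a single bond, giving `C[CH2:4][OH:8]`. At the saddle point the reacting atoms C3, N5, H5, C4, O8 and H3 form a ring of six atoms.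

The saddle point and the minima on both sides were optimised at B3LYP-D3(BJ)/def2-SVP in the gas phase; every other level treated below is a single point on those structures. Two questions are open. How much does the barrier of this double hydrogen transfer move when the level is changed? And how does the reaction energy respond to the same changes?

On conventions, energies are given in electronic energy at B3LYP-D3(BJ)/def2-SVP in the gas phase, unless something else is named, and a barrier is counted from the separated molecules.

The shifts come before the absolute values. Taking the level that shares the basis set of the optimisation, the calculation finds that, set against B3LYP-D3(BJ)/def2-SVP, B3LYP/def2-SVP//B3LYP-D3(BJ)/def2-SVP raises the barrier, counted from the separated molecules, by 4.4 kcal/mol, both in electronic energy in the gas phase. Turning to the two levels with the other basis set, set against B3LYP-D3(BJ)/def2-SVP, M06-2X/def2-TZVP//B3LYP-D3(BJ)/def2-SVP raises the barrier, counted from the separated molecules, by 12.7 kcal/mol, both in electronic energy in the gas phase. For the remaining one, set against B3LYP-D3(BJ)/def2-SVP, ωB97M-V/def2-TZVP//B3LYP-D3(BJ)/def2-SVP raises the barrier, counted from the separated molecules, by 13.3 kcal/mol, both in electronic energy in the gas phase.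

The barriers themselves are taken in the same sequence. At the geometry's own level the calculation gives a barrier of 35.4 kcal/mol in electronic energy above the separated molecules at B3LYP-D3(BJ)/def2-SVP in the gas phase. Next it gives a barrier of 39.8 kcal/mol in electronic energy above the separated molecules at B3LYP/def2-SVP//B3LYP-D3(BJ)/def2-SVP in the gas phase. The third entry is a barrier of 48.1 kcal/mol in electronic energy above the separated molecules at M06-2X/def2-TZVP//B3LYP-D3(BJ)/def2-SVP in the gas phase. The fourth is a barrier of 48.7 kcal/mol in electronic energy above the separated molecules at ωB97M-V/def2-TZVP//B3LYP-D3(BJ)/def2-SVP in the gas phase.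

The reaction energies are a separate matter, and they are taken in the sequence already used. The calculation gives a 0.8 kcal/mol reaction energy in electronic energy between the separate, relaxed molecules of the two sides at B3LYP-D3(BJ)/def2-SVP in the gas phase. It then gives a 0.9 kcal/mol reaction energy in electronic energy between the separate, relaxed molecules of the two sides at B3LYP/def2-SVP//B3LYP-D3(BJ)/def2-SVP in the gas phase. For the third level it gives a 0.5 kcal/mol reaction energy in electronic energy between the separate, relaxed molecules of the two sides at M06-2X/def2-TZVP//B3LYP-D3(BJ)/def2-SVP in the gas phase. For the fourth it gives a 1.9 kcal/mol reaction energy in electronic energy between the separate, relaxed molecules of the two sides at ωB97M-V/def2-TZVP//B3LYP-D3(BJ)/def2-SVP in the gas phase.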